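`[Br-:3].C1CC[CH:1]([Br:8])C1`

Look first at what sits on the reacting carbon. C1 is a ring carbon of the five-membered ring in `C1CC[CH:1]([Br:8])C1`: it carries one hydrogen, two ring carbons and the bromine Br8. The other partner is a bare anion, `[Br-:3]`. In the step Br3-C1 forms and C1-Br8 breaks, and what comes out is `C1CC[CH:1]([Br:3])C1` beside `[Br-:8]`. What do you notice about the two sides? They are the same two species with the bromine labels exchanged.

What would you guess from that alone? The forecaster reasoned that identical sides leave no driving force, so the reaction energy should vanish by symmetry. For the barrier, the forecaster reasoned that a carbon with two ring neighbours would be harder to approach from the back than a primary one. It thought the ring could pucker, so flattening C1 should cost about what an open chain would. The forecaster argued that bromide as a polarizable nucleophile and a good leaving group should keep the climb in check. It reasoned that a charge spread over two bromines would be solvated less well than the compact free anion. The forecaster concluded that the barrier should lie a little above that of a primary bromide exchange.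

Now you need energies, and with them a convention: what follows is electronic energy at ωB97M-V/def2-TZVP on geometries from B3LYP-D3(BJ)/ma-def2-SVP (no p functions on hydrogen) in a conductor-like polarizable continuum model of acetonitrile wherever nothing else is named, with each barrier counted from the separated molecules; the geometries were optimised in that medium too. For the balance of the two sides the calculation gives a reaction energy of 0.0 kcal/mol in electronic energy between the separate, relaxed molecules of the two sides at ωB97M-V/def2-TZVP//B3LYP-D3(BJ)/ma-def2-SVP (no p functions on hydrogen) in a conductor-like polarizable continuum model of acetonitrile. On the balance, the blind forecast of 0.0 kcal/mol for the reaction energy in electronic energy between the separate, relaxed molecules of the two sides at ωB97M-V/def2-TZVP//B3LYP-D3(BJ)/ma-def2-SVP (no p functions on hydrogen) in a conductor-like polarizable continuum model of acetonitrile came out exactly right, which counts as a hit.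

How high is the saddle point? The calculation gives a barrier of 18.5 kcal/mol in electronic energy above the separated molecules at ωB97M-V/def2-TZVP//B3LYP-D3(BJ)/ma-def2-SVP (no p functions on hydrogen) in a conductor-like polarizable continuum model of acetonitrile. On the height, the blind forecast of 22.0 kcal/mol for the barrier in electronic energy above the separated molecules at ωB97M-V/def2-TZVP//B3LYP-D3(BJ)/ma-def2-SVP (no p functions on hydrogen) in a conductor-like polarizable continuum model of acetonitrile came out 3.5 kcal/mol too high.

From where else can you count? For the second starting point the calculation gives a barrier of 21.0 kcal/mol in electronic energy above the complex of the two partners at ωB97M-V/def2-TZVP//B3LYP-D3(BJ)/ma-def2-SVP (no p functions on hydrogen) in a conductor-like polarizable continuum model of acetonitrile. At the level of the geometry itself, counted from the complex of the two partners the barrier in electronic energy at B3LYP-D3(BJ)/ma-def2-SVP (no p functions on hydrogen) in a conductor-like polarizable continuum model of acetonitrile is 1.6 kcal/mol higher than counted from the separated molecules.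

What do other levels make of the same structure? According to the calculation, on this one geometry the barrier in electronic energy above the separated molecules in a conductor-like polarizable continuum model of acetonitrile comes to 15.2 kcal/mol at B3LYP-D3(BJ)/ma-def2-SVP (no p functions on hydrogen), 18.2 kcal/mol at PBE0-D3(BJ)/def2-TZVP, 19.4 kcal/mol at ωB97X-D/def2-TZVP and 18.5 kcal/mol at ωB97M-V/def2-TZVP.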